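Notes to self on this step: `CC(C)[C:6]1=[C:3](C(F)(F)F)[CH2:2][S:1](=O)(=O)[CH2:7]1>>CC(C)[C:6]([C:3](C(F)(F)F)=[CH2:2])=[CH2:7].O=[S:1]=O`. C2-S1 breaks and C7-S1 breaks, so S1 leaves with its two oxygens. C2-C3 rises to a double bond, C6-C7 rises to a double bond, and C3-C6 drops to a single bond. No pair of atoms ends up bonded that was unbonded at the start.

Reading the left side: a five-membered ring of S1, C2, C3, C6 and C7, with the ring double bond between C3 and C6. C3 carries the trifluoromethyl group, C6 carries the isopropyl group, and the methylene carbons C2 and C7 are each bound to S1. On the right, those two carbons are the methylene ends of the diene `C=C(C(=C)C(F)(F)F)C(C)C`, and S1 sits in `O=S=O`. The step drawn here, read from left to right, is a cheletropic loss of sulfur dioxide from a 3-sulfolene to a diene.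

What I want from this step is how much its numbers depend on the level. The saddle point and the minima on both sides were optimised at B3LYP-D3(BJ)/def2-SVP, and each other level here is a single point on those structures. Open questions: how high is the barrier at that level? What do the other levels give for this same saddle point? How far from the first value does each one land, and in which direction?

The level is B3LYP-D3(BJ)/def2-SVP in the gas phase and the energies are given in electronic energy, unless something else is named; a barrier is counted from the reactant at its lowest located minimum.

Barriers, then. The calculation puts the step at a 20.7 kcal/mol barrier in electronic energy above the reactant at its lowest located minimum at B3LYP-D3(BJ)/def2-SVP in the gas phase. Next to that stands a 24.4 kcal/mol barrier in electronic energy above the reactant at its lowest located minimum at B3LYP/6-31G(d)//B3LYP-D3(BJ)/def2-SVP in the gas phase. Another functional name on my list brings a 33.0 kcal/mol barrier in electronic energy above the reactant at its lowest located minimum at M06-2X/def2-TZVP//B3LYP-D3(BJ)/def2-SVP in the gas phase. The last three levels share one functional name and differ in basis set. The first of the three gives a 30.2 kcal/mol barrier in electronic energy above the reactant at its lowest located minimum at ωB97X-D/def2-SVP//B3LYP-D3(BJ)/def2-SVP in the gas phase. The second has a 31.7 kcal/mol barrier in electronic energy above the reactant at its lowest located minimum at ωB97X-D/6-311+G(d,p)//B3LYP-D3(BJ)/def2-SVP in the gas phase. The third has a 36.4 kcal/mol barrier in electronic energy above the reactant at its lowest located minimum at ωB97X-D/def2-TZVP//B3LYP-D3(BJ)/def2-SVP in the gas phase.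

Now the right side of the equation against the left, level by level, in the same order. The opening entry is a 10.1 kcal/mol reaction energy in electronic energy between the separate, relaxed molecules of the two sides at B3LYP-D3(BJ)/def2-SVP in the gas phase. Beside it stands a 7.3 kcal/mol reaction energy in electronic energy between the separate, relaxed molecules of the two sides at B3LYP/6-31G(d)//B3LYP-D3(BJ)/def2-SVP in the gas phase. The next entry is a 17.9 kcal/mol reaction energy in electronic energy between the separate, relaxed molecules of the two sides at M06-2X/def2-TZVP//B3LYP-D3(BJ)/def2-SVP in the gas phase. From the three levels with the shared name comes, to begin with, a 14.1 kcal/mol reaction energy in electronic energy between the separate, relaxed molecules of the two sides at ωB97X-D/def2-SVP//B3LYP-D3(BJ)/def2-SVP in the gas phase. Then comes a 14.4 kcal/mol reaction energy in electronic energy between the separate, relaxed molecules of the two sides at ωB97X-D/6-311+G(d,p)//B3LYP-D3(BJ)/def2-SVP in the gas phase. The list closes with a 19.7 kcal/mol reaction energy in electronic energy between the separate, relaxed molecules of the two sides at ωB97X-D/def2-TZVP//B3LYP-D3(BJ)/def2-SVP in the gas phase.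

Back to the barrier for the bookkeeping I care about, with the geometry's own level as reference and the levels in the same order. For the opening comparison, set against B3LYP-D3(BJ)/def2-SVP, B3LYP/6-31G(d)//B3LYP-D3(BJ)/def2-SVP raises the barrier, counted from the reactant at its lowest located minimum, by 3.7 kcal/mol, both in electronic energy in the gas phase. On the second comparison, set against B3LYP-D3(BJ)/def2-SVP, M06-2X/def2-TZVP//B3LYP-D3(BJ)/def2-SVP raises the barrier, counted from the reactant at its lowest located minimum, by 12.3 kcal/mol, both in electronic energy in the gas phase. The three levels with the shared name finish the list, one basis set after another. For the first basis set, set against B3LYP-D3(BJ)/def2-SVP, ωB97X-D/def2-SVP//B3LYP-D3(BJ)/def2-SVP raises the barrier, counted from the reactant at its lowest located minimum, by 9.5 kcal/mol, both in electronic energy in the gas phase. Then, for the second, set against B3LYP-D3(BJ)/def2-SVP, ωB97X-D/6-311+G(d,p)//B3LYP-D3(BJ)/def2-SVP raises the barrier, counted from the reactant at its lowest located minimum, by 11.0 kcal/mol, both in electronic energy in the gas phase. And for the third, set against B3LYP-D3(BJ)/def2-SVP, ωB97X-D/def2-TZVP//B3LYP-D3(BJ)/def2-SVP raises the barrier, counted from the reactant at its lowest located minimum, by 15.7 kcal/mol, both in electronic energy in the gas phase.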